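In `CC[S:8]([CH2:9][CH3:6])=[N:4]S(=O)(=O)c1cccnc1` the sulfur S8 carries two ethyl groups and is drawn with a double bond to N4. N4 in turn bears a sulfonyl group, whose sulfur is joined to a carbon of a pyridine ring; the ring nitrogen lies two ring bonds from that carbon. One of the two ethyl groups holds the named atoms: C9 is the methylene carbon bound to S8, and C6 is the methyl carbon at its end, with H6 among its three hydrogens. The other ethyl group carries no label. The reaction as drawn is `CC[S:8]([CH2:9][CH3:6])=[N:4]S(=O)(=O)c1cccnc1>>[CH2:6]=[CH2:9].CC[S:8][NH:4]S(=O)(=O)c1cccnc1`. The step drawn here, read from left to right, is a syn elimination of a sulfilimine over five centres, the nitrogen taking the beta hydrogen, giving an alkene and a sulfenamide. The product side has two separate molecules. One is `[CH2:6]=[CH2:9]`, ethene, built from C6 and C9, each of them a methylene carbon. The other is `CC[S:8][NH:4]S(=O)(=O)c1cccnc1`, in which S8 holds the unlabelled ethyl group and a single bond to N4, while N4 holds the former H6 and the sulfonyl group with its pyridine ring. The new bond is H6-N4. H6-C6 breaks, as H6 passes from C6 to N4. C9-S8 is lost as well, and C6-C9 rises to a double bond. The bond between sulfur and nitrogen is drawn double in the reactant and single in the product. S8 has three neighbours in the reactant and two in the product; N4 has two in the reactant and three in the product. A reaction energy is the difference between the separate, relaxed molecules of the two sides; electronic energies in the gas phase are used throughout; the two levels differ in how the energy is computed, not in the structures: the geometries are those of B3LYP-D3(BJ)/def2-SVP. This step's reaction energy is 7.1 kcal/mol at M06-2X/def2-TZVP and 8.0 kcal/mol at ωB97M-V/def2-TZVP: a shift of +0.9 kcal/mol. Within the class, over 95 counted steps, the shift has a median of +1.0 kcal/mol, eight of ten from +0.6 kcal/mol to +1.4 kcal/mol; among those counted, this step lies inside that span. As to a further step of the class, the estimate of the reaction energy at ωB97M-V/def2-TZVP is the value at M06-2X/def2-TZVP plus 1.0 kcal/mol, allowing 0.4 kcal/mol, that span's farthest reach from its median; such a margin covers the move from one level to the other and says nothing of the error left at the second. This step by the rule: 7.1 kcal/mol plus 1.0 kcal/mol comes to 8.1 kcal/mol; at ωB97M-V/def2-TZVP the calculation gives 8.0 kcal/mol, a gap of 0.1 kcal/mol, inside the margin; taken over unchanged, the value at M06-2X/def2-TZVP would lie 0.9 kcal/mol from the one at ωB97M-V/def2-TZVP.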